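Each reactant, `CCOc1ccccc1-[n:2]1[n:7][n:8][c:1](C)[n:5]1` for the ethoxy member and `C[c:1]1[n:8][n:7][n:2](-c2ccccc2[N+](=O)[O-])[n:5]1` for the nitro member, carries a five-membered ring of four nitrogen atoms and one carbon atom. The ring carbon C1 bears a methyl group, and the ring nitrogen N2 bears a benzene ring. The one varied group stands on that benzene ring, on the carbon next to the one bonded to N2: an ethoxy group in one member, a nitro group in the other. This group stands on no reacting atom and beside none. The step for the ethoxy member reads `CCOc1ccccc1-[n:2]1[n:7][n:8][c:1](C)[n:5]1>>CCOc1ccccc1[N-:2][N+:5]#[C:1]C.[N:7]#[N:8]`, and the nitro member has the same labels. Two bonds break, C1-N8 and N2-N7, and N7 and N8 leave as dinitrogen. As drawn, C1 and N5 end joined by a triple bond, with a positive formal charge on N5 and a negative one on N2.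

Two atoms away from N2, what does the exchange of groups do to the barrier? What does it do to the breaking bonds at the saddle point, and where does each step end? What follows is electronic energy at ωB97M-V/def2-TZVP on geometries from B3LYP-D3(BJ)/def2-SVP in the gas phase wherever nothing else is named, with each barrier counted from the reactant at its lowest located minimum. In the calculation, going from the nitro member to the ethoxy member raises the barrier in electronic energy above the reactant at its lowest located minimum at ωB97M-V/def2-TZVP//B3LYP-D3(BJ)/def2-SVP in the gas phase by 5.2 kcal/mol, from 42.1 kcal/mol to 47.3 kcal/mol.

Now the saddle points of the two members. The bond orders are of Wiberg's kind, in the IAO basis, at B3LYP-D3(BJ)/def2-SVP. Of the two breaking bonds, N2-N7 has an end on N2, the atom that carries the benzene ring, and C1-N8 then comes up as the bond at the methyl-bearing carbon. How far has each come in each member, and how evenly do they change? The two members are about the same in the mean share of their change in bond order that the two breaking bonds have made, the share of its change in bond order that C1-N8 has made, the share of its change in bond order that N2-N7 has made and the synchronicity, all at the transition state. As for the position of the saddle point along the path, the transition state is late in both members.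

Where does each step end, once dinitrogen has separated from the other fragment? Here the computed figures are these two: the reaction energy in electronic energy between the separate, relaxed molecules of the two sides at ωB97M-V/def2-TZVP//B3LYP-D3(BJ)/def2-SVP in the gas phase for the nitro member, 15.5 kcal/mol, is lower than that for the ethoxy member, 23.8 kcal/mol. Last comes the barrier from the geometry optimisations themselves: the barrier in electronic energy above the reactant at its lowest located minimum at B3LYP-D3(BJ)/def2-SVP in the gas phase for the ethoxy member, 38.2 kcal/mol, is higher than that for the nitro member, 33.7 kcal/mol.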